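How high is the barrier of the step `c1ccc(O[C:7]([CH:3]=[C:9]=[O:5])=[O:6])cc1.CO[C:4]#[CH:1]>>CO[c:4]1[o:6][c:7](Oc2ccccc2)[cH:3][c:9](=[O:5])[cH:1]1`, and how does that number depend on the kind of energy and on the starting point of the count?

C7 carries the phenoxy group and the carbonyl oxygen O6, and it is bonded to C3, which is bonded to the ketene carbon C9 with its oxygen O5. On the alkyne, C4 carries the methoxy group and C1 is the terminal carbon with one hydrogen. Two bonds form: O6-C4 and C9-C1.

As drawn, from left to right, this step is a [4+2] cycloaddition of an alpha-oxoketene with an alkyne to a 4H-pyran-4-one.

The forecaster reasoned that the ketene carbon C9 should be strongly electrophilic and that the methoxy group on C4 should make C1 the nucleophilic end of the alkyne. It reasoned that this pairing should lower the barrier. The forecaster judged that a reactive ketene and an electron-rich alkyne should react readily. The forecaster reasoned that the step would turn a ketene pi bond and an alkyne pi bond into two sigma bonds. It expected the conjugated ring of the product and the loss of the ketene to add to the energy released.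

Barriers are counted from the separated molecules; unless something else is named they are given in electronic energy, in the gas phase, at ωB97M-V/def2-TZVP//B3LYP-D3(BJ)/def2-SVP. In this convention the calculation gives a 9.6 kcal/mol barrier in electronic energy above the separated molecules at ωB97M-V/def2-TZVP//B3LYP-D3(BJ)/def2-SVP in the gas phase. The blind forecast of 12.0 kcal/mol for the barrier in electronic energy above the separated molecules at ωB97M-V/def2-TZVP//B3LYP-D3(BJ)/def2-SVP in the gas phase was 2.4 kcal/mol too high.

Zero-point energy is the next term, and with it the climb comes to a 10.3 kcal/mol barrier in electronic energy with zero-point energy above the separated molecules at ωB97M-V/def2-TZVP//B3LYP-D3(BJ)/def2-SVP in the gas phase. The enthalpy of activation is the enthalpy difference between the transition state and the starting molecules, and it includes the zero-point and thermal energies and the pressure-volume term. Enthalpy gives a 10.1 kcal/mol barrier in enthalpy above the separated molecules at ωB97M-V/def2-TZVP//B3LYP-D3(BJ)/def2-SVP in the gas phase. Harmonic free energy yields a 22.2 kcal/mol barrier in free energy (harmonic, 1 atm) above the separated molecules at ωB97M-V/def2-TZVP//B3LYP-D3(BJ)/def2-SVP in the gas phase. With low modes after Grimme the result is a 23.2 kcal/mol barrier in free energy (low modes after Grimme, 1 atm) above the separated molecules at ωB97M-V/def2-TZVP//B3LYP-D3(BJ)/def2-SVP in the gas phase. A change of standard state brings a 20.3 kcal/mol barrier in free energy (harmonic, 1 M) above the separated molecules at ωB97M-V/def2-TZVP//B3LYP-D3(BJ)/def2-SVP in the gas phase. The same change with low modes after Grimme brings a 21.3 kcal/mol barrier in free energy (low modes after Grimme, 1 M) above the separated molecules at ωB97M-V/def2-TZVP//B3LYP-D3(BJ)/def2-SVP in the gas phase.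

The count can also start from the complex that the two partners form. Counted from there, the saddle point stands at a 16.0 kcal/mol barrier in electronic energy above the complex of the two partners at ωB97M-V/def2-TZVP//B3LYP-D3(BJ)/def2-SVP in the gas phase. In free energy the same zero yields a 17.0 kcal/mol barrier in free energy (harmonic, 1 M) above the complex of the two partners at ωB97M-V/def2-TZVP//B3LYP-D3(BJ)/def2-SVP in the gas phase. Counted from the complex of the two partners the barrier in electronic energy at B3LYP-D3(BJ)/def2-SVP in the gas phase is 7.9 kcal/mol higher than counted from the separated molecules. One caution: in a basis of this size each partner borrows the other's basis functions once the two are close, which lowers the complex and the transition state by a few kcal/mol against the separated molecules (basis-set superposition).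

The path ends with a reaction energy in electronic energy between the minima at the two ends of the path at ωB97M-V/def2-TZVP//B3LYP-D3(BJ)/def2-SVP in the gas phase that comes to -49.8 kcal/mol. The same two ends show a reaction energy in electronic energy between the minima at the two ends of the path at B3LYP-D3(BJ)/def2-SVP in the gas phase that comes to -52.7 kcal/mol. The separate molecules show a reaction energy in electronic energy between the separate, relaxed molecules of the two sides at ωB97M-V/def2-TZVP//B3LYP-D3(BJ)/def2-SVP in the gas phase that comes to -56.2 kcal/mol. The blind forecast of -60.0 kcal/mol for the reaction energy in electronic energy between the separate, relaxed molecules of the two sides at ωB97M-V/def2-TZVP//B3LYP-D3(BJ)/def2-SVP in the gas phase was 3.8 kcal/mol too low.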